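Start with the bonds in `C[C:1](=[CH:10][CH-:5][N+:4](c1ccncc1)=[CH2:3])[CH3:8]>>C[C:1](/[CH:10]=[CH:5]\[N:4](c1ccncc1)[CH3:3])=[CH2:8]`: H8-C3 has to be made, and H8-C8 has to be broken. The step drawn here, read from left to right, is a [1,6] shift of hydrogen from a methyl group, cis to the dipole on the far carbon of the vinyl group, to the methylene end of a vinyl azomethine ylide, giving an N-methyl-1-aminodiene. What is the reactant? It is an open chain with two formal charges side by side: N4 carries the plus charge and C5 the minus charge. N4 is bonded to three groups: C3, through a double bond; C5; and a pyridine ring, joined through the ring carbon opposite the ring nitrogen. C3 bears two hydrogens. C5 bears one hydrogen and links N4 to C10, and C10 is double-bonded to C1. What sits on C1? Two methyl groups: C8, which holds H8, and a second, unlabelled one. How many atoms lie along the chain from C8 to C3? Six: C8, C1, C10, C5, N4 and C3. What is new in the product? C8-C1 rises to a double bond, C10-C5 rises to a double bond, C1-C10 drops to a single bond and N4-C3 drops to a single bond. C8 is now a methylene end, C3 is a methyl group on N4, and both formal charges are gone. Geometries from B3LYP-D3(BJ)/def2-SVP; on them electronic energies in the gas phase, barriers from the reactant at its lowest located minimum. From B3LYP-D3(BJ)/def2-SVP to ωB97M-V/def2-TZVP this step's barrier goes from 3.5 kcal/mol to 5.3 kcal/mol: by +1.8 kcal/mol. In its class 127 steps are computed alike, median move +2.3 kcal/mol; between +1.2 kcal/mol and +3.3 kcal/mol fall eight of ten moves: this step lies inside that span. Take the barrier at B3LYP-D3(BJ)/def2-SVP of a next step computed alike and add the median of its class; the barrier at ωB97M-V/def2-TZVP should lie within 1.1 kcal/mol of that: among the steps counted the allowance covered eight of ten or more. This step's own barriers, 3.5 kcal/mol at B3LYP-D3(BJ)/def2-SVP and 5.3 kcal/mol at ωB97M-V/def2-TZVP, differ by 1.8 kcal/mol; once the median is added the distance is 0.5 kcal/mol (the sum: 5.8 kcal/mol): within the allowance. This step belongs to the 127 steps counted.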